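One bond to make, one to break: in `O(c1ccc(NC(=O)c2cccc([c:1]2[O-:4])SC)cc1Cl)c1ccc(cc1)Cl.C[CH2:5][Br:2]>>c1c(ccc(Cl)c1)Oc1ccc(cc1Cl)NC(c1cccc(SC)[c:1]1[O:4][CH2:5]C)=O.[Br-:2]`, O4-C5 forms and C5-Br2 breaks. In kind, the step is a halide displacement at carbon by an aryloxide. Read the structures. In the reactants O4 carries the negative charge and sits on C1, a ring carbon flanked by the carbon with the methylthio group and the carbon with the amide group, while C5 is the methylene carbon of the bromoethane and bears Br2. In the products O4 is bonded to C5, and Br2 is a bromide ion with the charge on it.

What is open? How high is the barrier of this step? In which kind of energy do you quote it, and from which zero do you count it?

Fix the convention: the measure is gas-phase electronic energy, from the separate molecules, if nothing else is said. The neural network potential OrbMol v2 yielded both energies and geometries. On that footing the computation yields a 10.9 kcal/mol barrier, in electronic energy, above the separate molecules. The path was followed from a single initial conformer.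

Now go from the bare electronic energy to free energy. What happens to the low modes there? In the treatment after Grimme, each vibration's entropy lies between that of a harmonic oscillator and that of a free rotor, and the softer the vibration, the closer it comes to the rotor, while zero-point energy and enthalpy stay harmonic. Free energy (1 atm, 298 K, Grimme's treatment of low modes) instead of electronic energy raises the barrier from the isolated molecules by 12.9 kcal/mol. You now hold a 23.8 kcal/mol barrier, in free energy, above the separate molecules.

Which other zero is there? The two partners can also be taken as a bound pair, and that minimum serves as a second zero. Back in electronic energy, you read a 21.7 kcal/mol barrier, in electronic energy, above the complex of both partners. The electronic barrier is 10.8 kcal/mol higher from the partners' complex than from the separate molecules. And in free energy? There this step shows a 21.9 kcal/mol barrier, in free energy, above the partners' complex. The potential imitates ωB97M-V with def2-TZVPD.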